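`COc1ccccc1C[CH2:2][C:7](=O)[CH:3]=[N+:1]=[N-:9]`

Start at the carbonyl carbon C7 of the diazoketone. What sits on it? On one side you find the methylene carbon C2, which leads through a second methylene group to a benzene ring with a methoxy group in the ortho position. On the other side you find C3, which carries one hydrogen and the diazo group, N1 and N9. Here is the whole step as drawn: `COc1ccccc1C[CH2:2][C:7](=O)[CH:3]=[N+:1]=[N-:9]>>COc1ccccc1C[CH2:2][CH:3]=[C:7]=O.[N:1]#[N:9]`. Compare the two sides and you can read off the changes: C2-C3 forms, while C2-C7 and C3-N1 break. C7-C3 rises to a double bond, so the organic product is a ketene, and N1 and N9 leave as dinitrogen.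

The step drawn here, read from left to right, is a Wolff rearrangement.

What would you expect from these structures alone? The forecaster reasoned that the carbonyl group should stabilise the diazo carbon. It expected that stretching the carbon-nitrogen bond would cost real energy before the migration brought relief. And the energy of the whole step? The forecaster reasoned that the triple bond of dinitrogen should make the step release energy. It also thought that a high-energy ketene would temper that release.

So how high is the climb? What follows is electronic energy at ωB97M-V/def2-TZVP on geometries from B3LYP-D3(BJ)/def2-SVP in the gas phase wherever nothing else is named, with each barrier counted from the reactant at its lowest located minimum. For this saddle point the calculation arrives at a barrier in electronic energy above the reactant at its lowest located minimum at ωB97M-V/def2-TZVP//B3LYP-D3(BJ)/def2-SVP in the gas phase that comes to 35.8 kcal/mol.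

The blind forecast of 29.0 kcal/mol for the barrier in electronic energy above the reactant at its lowest located minimum at ωB97M-V/def2-TZVP//B3LYP-D3(BJ)/def2-SVP in the gas phase lies 6.8 kcal/mol under the calculated value.

Is there a second starting point for the count? There is, and from it you read a barrier in electronic energy above the minimum at the reactant end of the path at ωB97M-V/def2-TZVP//B3LYP-D3(BJ)/def2-SVP in the gas phase that comes to 35.0 kcal/mol.

Now, what happens when you change the level of theory? Keeping the structures of the saddle point and of the minima on both sides as B3LYP-D3(BJ)/def2-SVP gave them, the barrier in electronic energy above the reactant at its lowest located minimum in the gas phase is 44.6 kcal/mol at B3LYP-D3(BJ)/def2-SVP, 39.2 kcal/mol at B3LYP-D3(BJ)/def2-TZVP, 40.5 kcal/mol at ωB97X-D/6-311+G(d,p), 40.9 kcal/mol at ωB97X-D/def2-TZVP and 35.8 kcal/mol at ωB97M-V/def2-TZVP. How far does each step away from the level of the geometries move the number? Set against B3LYP-D3(BJ)/def2-SVP, B3LYP-D3(BJ)/def2-TZVP//B3LYP-D3(BJ)/def2-SVP lowers the barrier, counted from the reactant at its lowest located minimum, by 5.4 kcal/mol, both in electronic energy in the gas phase. Then, set against B3LYP-D3(BJ)/def2-SVP, ωB97X-D/6-311+G(d,p)//B3LYP-D3(BJ)/def2-SVP lowers the barrier, counted from the reactant at its lowest located minimum, by 4.1 kcal/mol, both in electronic energy in the gas phase. Finally, set against B3LYP-D3(BJ)/def2-SVP, ωB97X-D/def2-TZVP//B3LYP-D3(BJ)/def2-SVP lowers the barrier, counted from the reactant at its lowest located minimum, by 3.7 kcal/mol, both in electronic energy in the gas phase.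

Where does the step lead? The step shows a -32.9 kcal/mol reaction energy in electronic energy between the minima at the two ends of the path at ωB97M-V/def2-TZVP//B3LYP-D3(BJ)/def2-SVP in the gas phase. The calculation also has a -22.5 kcal/mol reaction energy in electronic energy between the minima at the two ends of the path at B3LYP-D3(BJ)/def2-SVP in the gas phase. You can add a -31.9 kcal/mol reaction energy in electronic energy between the separate, relaxed molecules of the two sides at ωB97M-V/def2-TZVP//B3LYP-D3(BJ)/def2-SVP in the gas phase.

The blind forecast of -27.0 kcal/mol for the reaction energy in electronic energy between the separate, relaxed molecules of the two sides at ωB97M-V/def2-TZVP//B3LYP-D3(BJ)/def2-SVP in the gas phase lies 4.9 kcal/mol over the calculated value.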